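The forecaster could see the drawn structures, the list of bonds that change, and the method by which the answer was to be obtained. It could see no energy, no length and no bond order. In the drawing, partner A is `C[NH:4][NH:2][CH3:5]`, which bears N2, H4, N4 and C5, and partner B is `[NH:6]=[O:7]`, which bears N6 and O7.

What has to happen can be read off the labels. The methyl carbon C5 is bonded to N2 and ends on N4: C5-N2 breaks and C5-N4 forms. N2 takes up the nitrogen of partner B, so that N2-N6 forms. The hydrogen H4 leaves its nitrogen for the oxygen: N4-H4 breaks and O7-H4 forms. The reacting atoms form a ring of six atoms at the transition state.

Which part of this would cost the energy? The forecaster reasoned that the contact between N2 and N6 alone would be cheap. It expected the passage of H4 through the ring to add only a small penalty. The forecaster judged that the shift of the methyl group between the two neighbouring nitrogens would be the expensive part, since a saturated carbon should have no low-lying orbital to help it across. Setting this cost against a product that it expected to lie below the reactants, the forecaster guessed a barrier above the complex of the two partners.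

Where on the path would the top then lie? The forecaster argued that the methyl shift would dominate, so the framework of heavy atoms should be close to the product before the top is reached. It therefore expected a late transition state. It pictured N2-N6 as an already rather short partial bond, and it expected N4-H4 to be clearly stretched with H4 midway to the oxygen.

Now the geometry of the saddle point, beginning with the new nitrogen-nitrogen bond. The optimised structure has an N2-N6 distance of 1.47 Å at the transition state, against an N2-N6 distance of 1.39 Å at the product end of the path. The blind forecast of 1.85 Å for N2-N6 at the transition state is 0.38 Å longer than the calculated value.

How long is the bond that H4 gives up? It starts from an N4-H4 distance of 1.03 Å at the reactant end of the path, and at the top of the path the calculation finds an N4-H4 distance of 1.76 Å at the transition state. For this bond, the forecast of 1.35 Å for N4-H4 is 0.41 Å shorter than the calculated value.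

What of the methyl group at the same point? The carbon stands between its two nitrogens, with a C5-N2 distance of 1.82 Å and a C5-N4 distance of 1.96 Å.

How high is the top? On the convention of the energies: unless something else is named, an energy here is an electronic energy at ωB97M-V/def2-TZVP on geometries from B3LYP-D3(BJ)/def2-SVP in the gas phase, and a barrier is counted from the complex of the two partners. The climb comes out as a barrier of 75.9 kcal/mol in electronic energy above the complex of the two partners at ωB97M-V/def2-TZVP//B3LYP-D3(BJ)/def2-SVP in the gas phase. The blind forecast of 55.0 kcal/mol for the barrier in electronic energy above the complex of the two partners at ωB97M-V/def2-TZVP//B3LYP-D3(BJ)/def2-SVP in the gas phase lies 20.9 kcal/mol under the calculated value.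

How far have the bonds come when the top is reached? A word on the measures: the charges are IAO charges and the bond orders are of Wiberg's kind, in the IAO basis, at B3LYP-D3(BJ)/def2-SVP. By these measures N2-N6 has made 86% of its change in bond order at the transition state, and N4-H4 has made 86% of its change in bond order. For the methyl group, C5-N2 has made 51% of its change in bond order, and C5-N4 has made 40% of its change in bond order. Over all five bonds, on average the several forming and breaking bonds stand at 70% of their change in bond order. As to the position of the saddle point, the blind forecast that the transition state would be late holds: this is a late transition state.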